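In `CC(C)(c1ccc(Cl)cc1)[C:2]#[CH:5].C[B:8](Cl)[Cl:6]>>CC(C)(c1ccc(Cl)cc1)/[C:2](=[CH:5]/[B:8](C)Cl)[Cl:6]`, the bonds C5-B8 and C2-Cl6 have to be made and the bond B8-Cl6 has to be broken. The boron atom B8 carries a methyl group and two chlorines, and Cl6 is one of those chlorines. The alkyne end C5 carries hydrogen; its neighbour C2 carries a quaternary carbon with two methyl groups and a chlorophenyl ring. C5-C2 is drawn triple on the left and double on the right. B8 ends on C5, Cl6 ends on C2, and the other chlorine stays on boron. As drawn, from left to right, this step is a haloboration of an alkyne, boron and the halogen adding to one side over four centres.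

The saddle point and the minima on both sides were optimised at B3LYP-D3(BJ)/def2-SVP, and every other level below is a single point on those structures. How high is the barrier of this addition, what is its reaction energy, and how far do these numbers differ from level to level?

The level is B3LYP-D3(BJ)/def2-SVP in the gas phase, the energies are given in electronic energy and a barrier is counted from the separated molecules, unless something else is named. The addition has a 6.8 kcal/mol barrier in electronic energy above the separated molecules at B3LYP-D3(BJ)/def2-SVP in the gas phase. For the two sides, the calculation finds a reaction energy of -21.9 kcal/mol in electronic energy between the separate, relaxed molecules of the two sides at B3LYP-D3(BJ)/def2-SVP in the gas phase.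

What comes with PBE0-D3(BJ)/def2-SVP? The step carries a 4.1 kcal/mol barrier in electronic energy above the separated molecules at PBE0-D3(BJ)/def2-SVP//B3LYP-D3(BJ)/def2-SVP in the gas phase. Set against B3LYP-D3(BJ)/def2-SVP, PBE0-D3(BJ)/def2-SVP//B3LYP-D3(BJ)/def2-SVP lowers the barrier, counted from the separated molecules, by 2.7 kcal/mol; both barriers are in electronic energy in the gas phase. Between the two sides stands a reaction energy of -25.1 kcal/mol in electronic energy between the separate, relaxed molecules of the two sides at PBE0-D3(BJ)/def2-SVP//B3LYP-D3(BJ)/def2-SVP in the gas phase.

Now the same functional name with another basis set: what does PBE0-D3(BJ)/def2-TZVP give? Here the step has a 7.9 kcal/mol barrier in electronic energy above the separated molecules at PBE0-D3(BJ)/def2-TZVP//B3LYP-D3(BJ)/def2-SVP in the gas phase. Beside it stands a reaction energy of -22.2 kcal/mol in electronic energy between the separate, relaxed molecules of the two sides at PBE0-D3(BJ)/def2-TZVP//B3LYP-D3(BJ)/def2-SVP in the gas phase.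

How high does the step lie at M06-2X/def2-TZVP? The computed step has a 14.5 kcal/mol barrier in electronic energy above the separated molecules at M06-2X/def2-TZVP//B3LYP-D3(BJ)/def2-SVP in the gas phase. Set against B3LYP-D3(BJ)/def2-SVP, M06-2X/def2-TZVP//B3LYP-D3(BJ)/def2-SVP raises the barrier, counted from the separated molecules, by 7.7 kcal/mol; both barriers are in electronic energy in the gas phase. The two sides come with a reaction energy of -16.2 kcal/mol in electronic energy between the separate, relaxed molecules of the two sides at M06-2X/def2-TZVP//B3LYP-D3(BJ)/def2-SVP in the gas phase.

What does the addition cost at ωB97X-D/6-311+G(d,p)? The step shows a 12.1 kcal/mol barrier in electronic energy above the separated molecules at ωB97X-D/6-311+G(d,p)//B3LYP-D3(BJ)/def2-SVP in the gas phase. Set against B3LYP-D3(BJ)/def2-SVP, ωB97X-D/6-311+G(d,p)//B3LYP-D3(BJ)/def2-SVP raises the barrier, counted from the separated molecules, by 5.3 kcal/mol; both barriers are in electronic energy in the gas phase. For the two sides, this last single point yields a reaction energy of -18.1 kcal/mol in electronic energy between the separate, relaxed molecules of the two sides at ωB97X-D/6-311+G(d,p)//B3LYP-D3(BJ)/def2-SVP in the gas phase.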